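Let us look at what sits where before we ask anything else. One partner on the board is `C/[N+:6]([CH2-:9])=[CH:8]\[C:2](C)=O`: N6 carries a methyl group, C9 is a methylene end with no substituent, and C8 carries the acetyl group, whose carbonyl carbon is C2. The other partner is `FC(F)(F)OC[C:1]#[CH:5]`: C5 is the terminal alkyne carbon with its hydrogen, and C1 carries a methylene group that bears the trifluoromethoxy group.

C8 and C9 are the two reacting ends of one partner, and C1 and C5 are the two reacting ends of the other. We can join them in two ways. Either way, the drawn product has a five-membered ring.

Here is the substituted carbon at unsubstituted carbon path: `C/[N+:6]([CH2-:9])=[CH:8]\[C:2](C)=O.FC(F)(F)OC[C:1]#[CH:5]>>C[N:6]1[CH2:9][C:1](COC(F)(F)F)=[CH:5][C@@H:8]1[C:2](C)=O`. C8-C5 and C9-C1 form, and the product is `CC(=O)[C@H]1C=C(COC(F)(F)F)CN1C`. Now the substituted carbon at substituted carbon path: `C/[N+:6]([CH2-:9])=[CH:8]\[C:2](C)=O.FC(F)(F)OC[C:1]#[CH:5]>>C[N:6]1[CH2:9][CH:5]=[C:1](COC(F)(F)F)[C@@H:8]1[C:2](C)=O`. Here C8-C1 and C9-C5 form, and the product is `CC(=O)[C@H]1C(COC(F)(F)F)=CCN1C`, with the acetyl-bearing carbon next to the carbon that bears the substituent.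

What would one expect from the structures alone? The forecaster reasoned that the acetyl group would pull electron density from C8 and would leave C9 as the nucleophilic end. It reasoned that the alkyne would be the electron-poor partner and that C5 would be the more electrophilic and more accessible carbon. The strongest match would then be C9 with C5, and C8 would be left to pair with C1. The forecaster judged that this pairing would bring the acetyl group and the substituent onto adjacent ring carbons, but that this cost would be only partly felt at the transition state. The forecaster expected that the substituted carbon at substituted carbon path would have the lower barrier.

Energies are given in electronic energy at ωB97M-V/def2-TZVP//B3LYP-D3(BJ)/def2-SVP in the gas phase and a barrier is counted from the separated molecules, unless something else is named. The blind forecast that the substituted carbon at substituted carbon path would have the lower barrier does not hold: the barrier in electronic energy above the separated molecules at ωB97M-V/def2-TZVP//B3LYP-D3(BJ)/def2-SVP in the gas phase on the substituted carbon at unsubstituted carbon path, 2.5 kcal/mol, and that on the substituted carbon at substituted carbon path, 1.7 kcal/mol, are about the same.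

Now we walk each path to its saddle point. For the language of bonds and charges, the bond orders are of Wiberg's kind, in the IAO basis and the charges are IAO charges, at B3LYP-D3(BJ)/def2-SVP. One saddle point shows C8-C5 at 2.43 Å and C9-C1 at 2.39 Å at the transition state of the substituted carbon at unsubstituted carbon path. C9-C1 and C8-C5 are about equally far along at the transition state of the substituted carbon at unsubstituted carbon path. At the other, C8-C1 at the transition state of the substituted carbon at substituted carbon path, 2.58 Å, is longer than C9-C5, 2.28 Å. The transition state is early in both paths.

We come back to the two barriers. The barrier in electronic energy above the separated molecules at ωB97M-V/def2-TZVP//B3LYP-D3(BJ)/def2-SVP in the gas phase of the substituted carbon at substituted carbon path and that of the substituted carbon at unsubstituted carbon path lie 0.8 kcal/mol apart, which counts as about the same. The substituted carbon at substituted carbon path and the substituted carbon at unsubstituted carbon path lie too close to name a winner.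

What do the two saddle points show at the reacting atoms? We begin with the two ends of the partner that carries the acetyl group. The charge on C8 at the transition state of the substituted carbon at unsubstituted carbon path, -0.17 e, and that at the transition state of the substituted carbon at substituted carbon path, -0.19 e, are about the same. At the methylene end, the charge on C9 at the transition state of the substituted carbon at unsubstituted carbon path, -0.23 e, is more negative than that at the transition state of the substituted carbon at substituted carbon path, -0.20 e. The alkyne carbons come next, with C5 with a charge of -0.22 e at the transition state of the substituted carbon at unsubstituted carbon path and C1 with a charge of -0.09 e. At the other saddle point we find C5 with a charge of -0.23 e at the transition state of the substituted carbon at substituted carbon path and C1 with a charge of -0.07 e.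

Now the two products. The reaction energy in electronic energy between the separate, relaxed molecules of the two sides at ωB97M-V/def2-TZVP//B3LYP-D3(BJ)/def2-SVP in the gas phase on the substituted carbon at unsubstituted carbon path, -78.6 kcal/mol, and that on the substituted carbon at substituted carbon path, -79.2 kcal/mol, are about the same.

We end on the two transition states again, where the barrier in electronic energy above the separated molecules at B3LYP-D3(BJ)/def2-SVP in the gas phase on the substituted carbon at substituted carbon path, -1.7 kcal/mol, is lower than that on the substituted carbon at unsubstituted carbon path, -0.3 kcal/mol.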